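Problem: for the addition `N[CH:6]=[O:3].C=[CH:5][NH:7]O>>C=[CH:5][O:3][C@@H:6](N)[NH:7]O`, how high is the barrier, and what is the reaction energy? The convention of the answer is this: unless something else is named, an energy here is an electronic energy at B3LYP-D3/TZVP in the gas phase, and a barrier is counted from the separate reactants, each as the data set optimised it on its own. The energies are the RGD1 data set's own, at B3LYP-D3/TZVP; the set assigned the saddle point to this reaction with a trained classifier and reports no path followed from it at a DFT level; bond orders and charges are ours, at B3LYP-D3(BJ)/def2-SVP on the data set's geometries.

Solution. The structures come before any number. The reactant `N[CH:6]=[O:3]` holds a carbonyl group, C6 double-bonded to O3, with an amino group and a hydrogen on C6. The reactant `C=[CH:5][NH:7]O` holds a vinyl group whose inner carbon C5 is bonded to N7, and N7 also bears a hydrogen and a hydroxyl group. In the product `C=[CH:5][O:3][C@@H:6](N)[NH:7]O`, C5 is bonded to O3, and N7 with its hydroxyl group sits on C6 beside the amino group. Setting the two sides next to each other gives the list of changes. N7-C6 forms. C5-O3 forms. N7-C5 breaks. C6-O3 drops to a single bond. The carbonyl group is thus inserted between the vinyl carbon and its nitrogen, and C6 becomes a stereocentre with four different neighbours. No hydrogen changes its place.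

What kind of transition state does this demand? The four atoms N7, C6, O3 and C5 all take part, and each is tied to the next by one of the four changing bonds, so the reacting atoms close a ring of four atoms at the saddle point. How tight is that ring? The calculation gives 1.56 Å for N7-C6 and 1.75 Å for C5-O3 and 1.59 Å for N7-C5 at the transition state.

How far has each bond come at the saddle point? For what follows, bond orders are Wiberg bond orders in the IAO basis and charges are IAO charges, at B3LYP-D3(BJ)/def2-SVP on the data set's geometries. For the two new bonds the calculation finds that N7-C6 has made 78% of its change in bond order at the transition state, and that C5-O3 has made 51% of its change in bond order. For the bond that breaks, N7-C5 has made 32% of its change in bond order, and N7-C6 is further along than N7-C5 at the transition state. The carbonyl bond shows a C6-O3 bond order of 1.06 at the transition state. Where does the saddle point stand between the two sides? By the calculation, on average the three forming and breaking bonds stand at 54% of their change in bond order, and the transition state is central. As a measure of how evenly the bonds change, the calculation gives a synchronicity of 0.78 at the transition state.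

How high is the climb to this four-membered ring? The calculation gives a barrier of 58.3 kcal/mol in electronic energy at B3LYP-D3/TZVP in the gas phase (above the separate reactants, each as the data set optimised it on its own). How do the two sides compare in energy? The calculation gives a reaction energy of 8.2 kcal/mol in electronic energy at B3LYP-D3/TZVP in the gas phase (between the molecules of the two sides, each as the data set optimised it on its own). What does the way back cost? The calculation gives a 50.0 kcal/mol reverse barrier in electronic energy at B3LYP-D3/TZVP in the gas phase (above the product as the data set optimised it on its own).

In short: a barrier of 58.3 kcal/mol in electronic energy at B3LYP-D3/TZVP in the gas phase (above the separate reactants, each as the data set optimised it on its own); a reaction energy of 8.2 kcal/mol in electronic energy at B3LYP-D3/TZVP in the gas phase (between the molecules of the two sides, each as the data set optimised it on its own).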